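I start from the bonds in `C[Se:5]c1cccnc1.C1CC1[C:9](=[O:3])[O:6][OH:1]>>C[Se@@:5](c1cccnc1)=[O:1].C1CC1[C:9]([OH:3])=[O:6]`. Se5-O1 forms and O1-O6 breaks. O1-H1 breaks and H1-O3 forms. In the acid part, C9-O3 drops to a single bond and O6-C9 rises to a double bond. O1 travels from O6 to Se5, and H1 travels from O1 to O3. Se5 keeps its methyl group and its pyridine ring. C9 keeps its cyclopropane ring, a ring of three carbons.

The step drawn here, read from left to right, is an oxidation of a selenide to the selenoxide by a peracid.

Now the height of the climb. One saddle point carries several numbers, all correct. How high is it in bare electronic energy? How far does it move when I pass to other kinds of energy? What do other levels make of the same structures? What does the medium do?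

I need a convention, and I fix it now: unless something else is named, an energy here is an electronic energy at ωB97M-V/def2-TZVP on geometries from B3LYP-D3(BJ)/def2-SVP in the gas phase and a barrier is counted from the complex of the two partners. The calculation gives a 21.3 kcal/mol barrier at ωB97M-V/def2-TZVP//B3LYP-D3(BJ)/def2-SVP in the gas phase, in electronic energy, above the complex of the two partners. I take that as my reference and go kind by kind.

Zero-point energy comes next, and with it I write down a 20.1 kcal/mol barrier at ωB97M-V/def2-TZVP//B3LYP-D3(BJ)/def2-SVP in the gas phase, in electronic energy with zero-point energy, above the complex of the two partners. Enthalpy is the next kind, and there I note a 19.8 kcal/mol barrier at ωB97M-V/def2-TZVP//B3LYP-D3(BJ)/def2-SVP in the gas phase, in enthalpy, above the complex of the two partners. For free energy with every vibration harmonic, I have a 19.5 kcal/mol barrier at ωB97M-V/def2-TZVP//B3LYP-D3(BJ)/def2-SVP in the gas phase, in free energy (harmonic, 1 atm), above the complex of the two partners.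

Low modes are my next stop. The treatment after Grimme gives each vibration an entropy between that of a harmonic oscillator and that of a free rotor, the softer the vibration, the closer to the rotor, while zero-point energy and enthalpy stay harmonic. With that treatment I write down a 19.8 kcal/mol barrier at ωB97M-V/def2-TZVP//B3LYP-D3(BJ)/def2-SVP in the gas phase, in free energy (low modes after Grimme, 1 atm), above the complex of the two partners.

The standard state is the last change of kind. In the harmonic treatment I now have a 19.5 kcal/mol barrier at ωB97M-V/def2-TZVP//B3LYP-D3(BJ)/def2-SVP in the gas phase, in free energy (harmonic, 1 M), above the complex of the two partners. With the low modes after Grimme I have a 19.8 kcal/mol barrier at ωB97M-V/def2-TZVP//B3LYP-D3(BJ)/def2-SVP in the gas phase, in free energy (low modes after Grimme, 1 M), above the complex of the two partners.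

Same geometries, other levels now. Level after level on the same structures (the saddle point and the minima on both sides, from B3LYP-D3(BJ)/def2-SVP), the barrier in electronic energy above the complex of the two partners in the gas phase reads 13.6 kcal/mol at B3LYP-D3(BJ)/def2-SVP, 12.1 kcal/mol at B3LYP-D3(BJ)/6-31G(d), 16.3 kcal/mol at PBE0-D3(BJ)/def2-SVP, 22.6 kcal/mol at ωB97X-D/def2-SVP and 21.3 kcal/mol at ωB97M-V/def2-TZVP. Set against the geometry's own level, from B3LYP-D3(BJ)/def2-SVP to B3LYP-D3(BJ)/6-31G(d)//B3LYP-D3(BJ)/def2-SVP the barrier, counted from the complex of the two partners, falls by 1.5 kcal/mol; both barriers are in electronic energy in the gas phase. Next in that comparison, from B3LYP-D3(BJ)/def2-SVP to PBE0-D3(BJ)/def2-SVP//B3LYP-D3(BJ)/def2-SVP the barrier, counted from the complex of the two partners, rises by 2.7 kcal/mol; both barriers are in electronic energy in the gas phase. And in the same comparison, from B3LYP-D3(BJ)/def2-SVP to ωB97X-D/def2-SVP//B3LYP-D3(BJ)/def2-SVP the barrier, counted from the complex of the two partners, rises by 9.0 kcal/mol; both barriers are in electronic energy in the gas phase.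

The medium comes last. At B3LYP-D3(BJ)/def2-SVP, in electronic energy, a conductor-like polarizable continuum model of acetonitrile in place of the gas phase lowers the barrier, counted from the complex of the two partners, by 2.2 kcal/mol. Beside it, at B3LYP-D3(BJ)/def2-SVP, in electronic energy, the SMD (solvation model based on density) continuum model of acetonitrile in place of the gas phase lowers the barrier, counted from the complex of the two partners, by 1.5 kcal/mol. For the other solvent, at B3LYP-D3(BJ)/def2-SVP, in electronic energy, a conductor-like polarizable continuum model of toluene in place of the gas phase lowers the barrier, counted from the complex of the two partners, by 1.2 kcal/mol. Beside that, at B3LYP-D3(BJ)/def2-SVP, in electronic energy, the SMD (solvation model based on density) continuum model of toluene in place of the gas phase lowers the barrier, counted from the complex of the two partners, by 1.1 kcal/mol.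

Now I go to where the step leads. The path closes with a -32.6 kcal/mol reaction energy at B3LYP-D3(BJ)/def2-SVP in the gas phase, in electronic energy, between the minima at the two ends of the path. The step ends with a -36.2 kcal/mol reaction energy at ωB97M-V/def2-TZVP//B3LYP-D3(BJ)/def2-SVP in the gas phase, in electronic energy, between the minima at the two ends of the path.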